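`C[C@H:4]1[C:5](=O)[N:7](O)[CH2:8]1`

The bonds to be made and broken lie among C4, C5, N7 and C8 in `C[C@H:4]1[C:5](=O)[N:7](O)[CH2:8]1>>C[CH:4]=[C:5]=O.O[N:7]=[CH2:8]`. Its class: steps of two public data sets, computed anew, in which bonds between the same elements form, break and change their order in the same pattern.

The reactant `C[C@@H:4]1[CH2:8][N:7](O)[C:5]1=O` is a beta-lactam, a cyclic amide with a four-membered ring. Round that ring, C5 is joined to C4, C4 to C8, C8 to N7, and N7 back to C5. C5 is the carbonyl carbon and carries the carbonyl oxygen. C4 carries a methyl group and one hydrogen, and it is the one stereocentre of the molecule. C8 is a methylene carbon with two hydrogens. N7 is the amide nitrogen, and it carries a hydroxy group.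

Two bonds of the ring break: C4-C8 and N7-C5. These two bonds share no atom, and their loss divides the ring into two fragments of two ring atoms each, C4 with C5 and C8 with N7. C4-C5 rises to a double bond. C8-N7 rises to a double bond. No bond forms between atoms that are unbonded in the reactant, and no hydrogen changes its atom. One molecule gives two. At the saddle point of this step the reacting atoms form a ring of four atoms.

The products are methylketene `C[CH:4]=[C:5]=O`, in which C5 now bears two double bonds, one to C4 and one to oxygen, and formaldehyde oxime `[CH2:8]=[N:7]O`, in which N7 bears its hydroxy group and a double bond to the methylene carbon C8.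

Counted from the minimum at the reactant end of the path: electronic energies, gas phase, geometries from B3LYP-D3(BJ)/def2-SVP throughout. The barrier of this step: 64.1 kcal/mol at B3LYP/def2-SVP; 63.2 kcal/mol at B3LYP-D3(BJ)/def2-SVP; the move, -0.9 kcal/mol. Among the 85 steps of its class computed alike the median move is -0.5 kcal/mol; between -0.8 kcal/mol and +0.1 kcal/mol lie eight of ten: this step lies under the lower end of that span. Between B3LYP/def2-SVP and B3LYP-D3(BJ)/def2-SVP the class's median move is small, -0.5 kcal/mol: on a next step of this class computed alike it is the allowance that counts: 0.6 kcal/mol around the barrier at B3LYP/def2-SVP with the median added, as in eight of ten or more of these steps. For this step the sum is 63.6 kcal/mol and the barrier at B3LYP-D3(BJ)/def2-SVP 63.2 kcal/mol: 0.4 kcal/mol apart, within the allowance; the allowance is the longer of the span's two sides, so a step beyond the span's nearer end can still lie within the allowance; without the median added the miss is 0.9 kcal/mol; this step is itself among the 85 steps counted.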